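Two bonds have to break in `CC(=O)[O:5][C@:9]1(C)[N:6]=[N:3]1>>CC(=O)[O:5][C:9]C.[N:6]#[N:3]`: C9-N6 and C9-N3. No new bond forms as drawn. As drawn, from left to right, this step is a loss of dinitrogen from a diazirine to a carbene. I look at the carbon. C9 sits in a ring with N6 and N3. The ring as drawn has three atoms. C9 also bears a methyl group and O5, and O5 carries the acetyl group. In the product, C9 keeps that methyl group and O5 and nothing else. N6-N3 is drawn double in the ring and triple in the dinitrogen that leaves. So I have two bonds on one carbon to track, plus a nitrogen pair that departs as one molecule.

I begin with the lengths. I start from a C9-N6 distance of 1.45 Å at the reactant end of the path and a C9-N3 distance of 1.45 Å. Now I go to the saddle point. How long is each bond there? The optimised structure has 2.06 Å for C9-N6 and 1.76 Å for C9-N3 at the transition state.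

Next I want to know how far each bond has come. Bond orders are Wiberg bond orders in the IAO basis and charges are IAO charges, at B3LYP-D3(BJ)/def2-SVP. I find C9-N6 with a bond order of 0.50 at the transition state and C9-N3 with a bond order of 0.63. In terms of progress, C9-N6 has covered 47% of the way to its product bond order, and C9-N3 has covered 35% of the way to its product bond order. What about the nitrogen pair? Here I read N6-N3 with a bond order of 2.39. And the link to O5, drawn single on both sides? I read O5-C9 with a bond order of 1.16.

What happens to the charge on the carbon? The calculation puts 0.34 e on C9 at the reactant end of the path and 0.14 e on C9 at the transition state.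

Where does this point lie between the two ends? On average the two breaking bonds stand at 41% of their change in bond order, and the transition state is central. Is there any intermediate stop on the way? The path runs in one stage.

Now I ask how high the pass is. What follows is free energy (harmonic, 1 atm) at B3LYP-D3(BJ)/def2-TZVP on geometries from B3LYP-D3(BJ)/def2-SVP in the gas phase wherever nothing else is named, with each barrier counted from the minimum at the reactant end of the path. For this step I get a 27.9 kcal/mol barrier in free energy (harmonic, 1 atm) above the minimum at the reactant end of the path at B3LYP-D3(BJ)/def2-TZVP//B3LYP-D3(BJ)/def2-SVP in the gas phase. Where does the step end? The carbene and dinitrogen come out with a -2.6 kcal/mol reaction energy in free energy (harmonic, 1 atm) between the minima at the two ends of the path at B3LYP-D3(BJ)/def2-TZVP//B3LYP-D3(BJ)/def2-SVP in the gas phase.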